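Read the groups off the drawing: `C[N:5]=[N+:9]=[N-:2].CC[N:3]=[C:1]=S>>CC[n:3]1[n:2][n:9][n:5](C)[c:1]1=S`. The methyl group sits on N5 of the azide, while the middle nitrogen N9 and the end nitrogen N2 carry no group. The ethyl group sits on N3 of the isothiocyanate, and C1 next to it carries the sulfur. Two bonds form, N5-C1 and N2-N3, and they close a ring of four nitrogens and one carbon, with the sulfur outside the ring on C1.

As drawn, from left to right, this step is a 1,3-dipolar cycloaddition of an organic azide to an isothiocyanate. This way round at the carbon-nitrogen double bond is computed here as a rival to the others; whether partners of these two kinds take it in an experiment is not said here.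

The forecaster mistook N2 for the more nucleophilic azide end, which is in fact the substituted nitrogen N5, and reasoned that C1 would be the electrophilic site. From that mistaken view of the azide, it thought the pairing of N5 with C1 and N2 with N3 the less favourable of the two orientations. The forecaster expected this supposed mismatch to push the barrier up, with the bending of the azide as the main cost. The forecaster reasoned that trading two pi bonds for two sigma bonds and a delocalized ring should run strongly downhill. It expected adjacent nitrogen lone pairs and the lost cumulene stabilisation of the isothiocyanate to temper that.

To put a figure on the climb, energies are given in electronic energy at ωB97M-V/def2-TZVP//B3LYP-D3(BJ)/def2-SVP in the gas phase, unless something else is named, and a barrier is counted from the separated molecules. The calculation puts the saddle point at a barrier of 21.1 kcal/mol in electronic energy above the separated molecules at ωB97M-V/def2-TZVP//B3LYP-D3(BJ)/def2-SVP in the gas phase. As to the height of this climb, the blind forecast of 29.0 kcal/mol for the barrier in electronic energy above the separated molecules at ωB97M-V/def2-TZVP//B3LYP-D3(BJ)/def2-SVP in the gas phase came out 7.9 kcal/mol too high.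

That figure is bare electronic energy. Zero-point energy is the energy of vibration that a molecule keeps even at absolute zero. With that term in, the saddle point stands at a barrier of 22.1 kcal/mol in electronic energy with zero-point energy above the separated molecules at ωB97M-V/def2-TZVP//B3LYP-D3(BJ)/def2-SVP in the gas phase. Moving to enthalpy brings a barrier of 21.4 kcal/mol in enthalpy above the separated molecules at ωB97M-V/def2-TZVP//B3LYP-D3(BJ)/def2-SVP in the gas phase. Free energy comes in at a barrier of 34.7 kcal/mol in free energy (harmonic, 1 atm) above the separated molecules at ωB97M-V/def2-TZVP//B3LYP-D3(BJ)/def2-SVP in the gas phase. The treatment of the low modes brings a barrier of 35.0 kcal/mol in free energy (low modes after Grimme, 1 atm) above the separated molecules at ωB97M-V/def2-TZVP//B3LYP-D3(BJ)/def2-SVP in the gas phase. Changing the standard state gives a barrier of 32.8 kcal/mol in free energy (harmonic, 1 M) above the separated molecules at ωB97M-V/def2-TZVP//B3LYP-D3(BJ)/def2-SVP in the gas phase. The last rung of this ladder is a barrier of 33.1 kcal/mol in free energy (low modes after Grimme, 1 M) above the separated molecules at ωB97M-V/def2-TZVP//B3LYP-D3(BJ)/def2-SVP in the gas phase.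

Now keep the geometries and change the method. On the geometries optimised at B3LYP-D3(BJ)/def2-SVP, the saddle point's and those of the minima on both sides, the barrier in electronic energy above the separated molecules in the gas phase comes to 18.6 kcal/mol at B3LYP-D3(BJ)/def2-SVP, 20.2 kcal/mol at M06-2X/6-311+G(d,p), 16.4 kcal/mol at PBE0-D3(BJ)/def2-SVP and 21.1 kcal/mol at ωB97M-V/def2-TZVP. Taken one at a time, in electronic energy in the gas phase, the change from B3LYP-D3(BJ)/def2-SVP to M06-2X/6-311+G(d,p)//B3LYP-D3(BJ)/def2-SVP raises the barrier, counted from the separated molecules, by 1.6 kcal/mol. In electronic energy in the gas phase, the change from B3LYP-D3(BJ)/def2-SVP to PBE0-D3(BJ)/def2-SVP//B3LYP-D3(BJ)/def2-SVP lowers the barrier, counted from the separated molecules, by 2.2 kcal/mol.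

The last change is to the surroundings of the molecules. Going from the gas phase to a conductor-like polarizable continuum model of acetonitrile at B3LYP-D3(BJ)/def2-SVP, in electronic energy, moves the barrier, counted from the separated molecules, by 0.2 kcal/mol, which counts as about the same, and going from the gas phase to the SMD (solvation model based on density) continuum model of acetonitrile at B3LYP-D3(BJ)/def2-SVP, in electronic energy, lowers the barrier, counted from the separated molecules, by 1.3 kcal/mol. The next pair swaps the surroundings once more. Going from the gas phase to a conductor-like polarizable continuum model of toluene at B3LYP-D3(BJ)/def2-SVP, in electronic energy, moves the barrier, counted from the separated molecules, by 0.0 kcal/mol, which counts as about the same, and going from the gas phase to the SMD (solvation model based on density) continuum model of toluene at B3LYP-D3(BJ)/def2-SVP, in electronic energy, lowers the barrier, counted from the separated molecules, by 1.5 kcal/mol.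

That leaves the place where the step leads. The path ends with a reaction energy of -34.8 kcal/mol in electronic energy between the minima at the two ends of the path at ωB97M-V/def2-TZVP//B3LYP-D3(BJ)/def2-SVP in the gas phase. The same ends give a reaction energy of -29.6 kcal/mol in electronic energy between the minima at the two ends of the path at B3LYP-D3(BJ)/def2-SVP in the gas phase. The free molecules give a reaction energy of -38.8 kcal/mol in electronic energy between the separate, relaxed molecules of the two sides at ωB97M-V/def2-TZVP//B3LYP-D3(BJ)/def2-SVP in the gas phase. The blind forecast of -28.0 kcal/mol for the reaction energy in electronic energy between the separate, relaxed molecules of the two sides at ωB97M-V/def2-TZVP//B3LYP-D3(BJ)/def2-SVP in the gas phase came out 10.8 kcal/mol too high.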